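The reactant `[O:4]=[C:3]=[CH:2][C:7](=[O:11])[CH2:1][OH:10]` carries three functional groups on a short carbon chain. C1 is a methylene carbon that bears the hydroxyl group O10-H10 and is joined to the ketone carbon C7. On its other side C7 is joined to C2, the carbon-hydrogen end of a ketene unit whose central carbon C3 carries the terminal oxygen O4. With labels, the step is `[OH:10][CH2:1][C:7](=[O:11])[CH:2]=[C:3]=[O:4]>>[O:10]=[CH2:1].[OH:11][c:7]1[c:3](=[O:4])[cH:2]1`.

The drawn structures tell which bonds must change. The hydroxyl hydrogen H10 passes to the ketone oxygen: O10-H10 breaks, O11-H10 forms and C7-O11 drops to a single bond. C1-C7 breaks, and C1 leaves with O10 as `[CH2:1]=[O:10]`, in which C1-O10 rises to a double bond. C7 is already joined to C2, and C2 to C3, so the new bond C7-C3 closes a three-membered carbon ring. The second product is `[O:4]=[c:3]1[cH:2][c:7]1[OH:11]`, a ring that keeps O4 on C3 and carries the new hydroxyl group on C7.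

The saddle point and the minima on both sides of it were optimised at B3LYP-D3(BJ)/def2-SVP in the gas phase; every other level treated below is a single point on those geometries. Two questions are open for this case. How high is the barrier for a step that breaks two bonds and forms two? And by how much does that number move when the level is changed?

A convention comes before any energy: what follows is electronic energy at B3LYP-D3(BJ)/def2-SVP in the gas phase wherever nothing else is named, with each barrier counted from the minimum at the reactant end of the path.

The shifts are taken before the barriers. The level with the same name apart from the dispersion term comes next to the geometry's own, and in electronic energy in the gas phase, the change from B3LYP-D3(BJ)/def2-SVP to B3LYP/def2-SVP//B3LYP-D3(BJ)/def2-SVP moves the barrier, counted from the minimum at the reactant end of the path, by 0.2 kcal/mol, which counts as about the same. Then comes the level that differs in both parts of its name: in electronic energy in the gas phase, the change from B3LYP-D3(BJ)/def2-SVP to M06-2X/def2-TZVP//B3LYP-D3(BJ)/def2-SVP raises the barrier, counted from the minimum at the reactant end of the path, by 4.0 kcal/mol.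

The barriers themselves stand in the same order of levels, and the calculation gives them as follows: on the geometries optimised at B3LYP-D3(BJ)/def2-SVP, the saddle point's and those of the minima on both sides, the barrier in electronic energy above the minimum at the reactant end of the path in the gas phase comes to 88.7 kcal/mol at B3LYP-D3(BJ)/def2-SVP, 88.9 kcal/mol at B3LYP/def2-SVP and 92.7 kcal/mol at M06-2X/def2-TZVP.

The reaction energies are a separate matter. At the geometry's own level the calculation gives a reaction energy in electronic energy between the minima at the two ends of the path at B3LYP-D3(BJ)/def2-SVP in the gas phase that comes to 49.9 kcal/mol. The next level gives a reaction energy in electronic energy between the minima at the two ends of the path at B3LYP/def2-SVP//B3LYP-D3(BJ)/def2-SVP in the gas phase that comes to 48.8 kcal/mol. For the remaining level the calculation gives a reaction energy in electronic energy between the minima at the two ends of the path at M06-2X/def2-TZVP//B3LYP-D3(BJ)/def2-SVP in the gas phase that comes to 49.9 kcal/mol.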